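`COC(=O)[C:7]1=[C:4](C(OC)OC)[O:9][C:10](=[O:1])[C:5]1=[O:2]`

A: Start with the ring. C7 carries the ester group, C4 carries a carbon with two methoxy groups, and C7 and C4 are joined by the ring's carbon-carbon double bond. O9 is bonded to C4 and to C10. C10 is a carbonyl carbon with O1, and C5, a carbonyl carbon with O2, is bonded to C10 and to C7. That gives a ring of five atoms.

B: And the step as drawn?

A: Here it is: `COC(=O)[C:7]1=[C:4](C(OC)OC)[O:9][C:10](=[O:1])[C:5]1=[O:2]>>COC(=O)[C:7]([C:4](C(OC)OC)=[O:9])=[C:5]=[O:2].[C-:10]#[O+:1]`. As drawn, from left to right, this step is a loss of carbon monoxide from a furan-2,3-dione to an alpha-oxoketene.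

B: Which bonds change in the drawing?

A: Two bonds break, O9-C10 and C10-C5, and C10 leaves with O1. In the open chain, C7-C4 drops to a single bond, C5-C7 rises to a double bond, and O9-C4 rises to a double bond; in the carbon monoxide, C10-O1 rises to a triple bond.

B: What is open once the bonds are named? How high does the saddle point lie above the ring, and how far does that number differ from level to level? Where was the geometry found?

A: The saddle point and the minima on both sides were optimised at B3LYP-D3(BJ)/def2-SVP in the gas phase. The other two levels are single points on those geometries. Unless something else is named, an energy here is an electronic energy at B3LYP-D3(BJ)/def2-SVP in the gas phase, and a barrier is counted from the reactant at its lowest located minimum.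

B: Take the shifts before the barriers. What does the first of the other levels do?

A: Set against B3LYP-D3(BJ)/def2-SVP, B3LYP/6-31G(d)//B3LYP-D3(BJ)/def2-SVP moves the barrier, counted from the reactant at its lowest located minimum, by 0.2 kcal/mol, which counts as about the same, both in electronic energy in the gas phase.

B: And the second one?

A: Set against B3LYP-D3(BJ)/def2-SVP, M06-2X/def2-TZVP//B3LYP-D3(BJ)/def2-SVP moves the barrier, counted from the reactant at its lowest located minimum, by 0.3 kcal/mol, which counts as about the same, both in electronic energy in the gas phase.

B: What are the barriers themselves?

A: For this one saddle point, the barrier in electronic energy above the reactant at its lowest located minimum in the gas phase, always with the saddle point and the minima on both sides as optimised at B3LYP-D3(BJ)/def2-SVP, comes to 25.0 kcal/mol at B3LYP-D3(BJ)/def2-SVP, 24.8 kcal/mol at B3LYP/6-31G(d) and 25.3 kcal/mol at M06-2X/def2-TZVP.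

B: Now the two sides as separate molecules, the ketene and carbon monoxide against the ring. What does the reaction energy come to at each level?

A: The calculation has a 15.9 kcal/mol reaction energy in electronic energy between the separate, relaxed molecules of the two sides at B3LYP-D3(BJ)/def2-SVP in the gas phase. Next comes a 13.4 kcal/mol reaction energy in electronic energy between the separate, relaxed molecules of the two sides at B3LYP/6-31G(d)//B3LYP-D3(BJ)/def2-SVP in the gas phase. The remaining level gives an 8.5 kcal/mol reaction energy in electronic energy between the separate, relaxed molecules of the two sides at M06-2X/def2-TZVP//B3LYP-D3(BJ)/def2-SVP in the gas phase.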